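The nitro group of `O=[N+]([O-])[CH:2]=[CH2:1]` sits on C2, one of the carbons that receive a new bond, and the propyl group of the diene `CCC[C:6]([CH:4]=[CH2:9])=[CH2:5]` sits on C6, an inner diene carbon next to the reacting end C5. The reaction as drawn is `CCC[C:6]([CH:4]=[CH2:9])=[CH2:5].O=[N+]([O-])[CH:2]=[CH2:1]>>CCC[C:6]1=[CH:4][CH2:9][C@@H:2]([N+](=O)[O-])[CH2:1][CH2:5]1`. C9-C2 and C5-C1 form, and a ring of six atoms closes. C4-C6 rises to a double bond, while C9-C4, C6-C5 and C2-C1 drop to single bonds. The one change replaces the propyl group on C6 with a 4-fluorophenyl group, which gives the diene `Fc1ccc([C:6]([CH:4]=[CH2:9])=[CH2:5])cc1` and the product `O=[N+]([O-])[C@H]1CC=C(c2ccc(F)cc2)CC1`. The varied group therefore stands next to a reacting atom, on a carbon that forms neither new bond.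

From the structures, the forecaster reasoned that charge would flow from the diene toward the nitro group. It expected positive charge to build on the diene fragment. It argued that a group on C6 able to stabilise that charge would lower the barrier. The forecaster judged that a propyl group would help only weakly, by inductive donation. The forecaster argued that the 4-fluorophenyl group would help by full conjugation with the diene, and that the fluorine would only slightly dampen this. It concluded that the 4-fluorophenyl member would have the lower barrier, and it also guessed the size of the gap.

Throughout, energies are given in electronic energy at ωB97M-V/def2-TZVP//B3LYP-D3(BJ)/def2-SVP in the gas phase and a barrier is counted from the separated molecules, unless something else is named. The blind forecast that the 4-fluorophenyl member would have the lower barrier holds: the barrier in electronic energy above the separated molecules at ωB97M-V/def2-TZVP//B3LYP-D3(BJ)/def2-SVP in the gas phase for the propyl member, 13.9 kcal/mol, is higher than that for the 4-fluorophenyl member, 12.0 kcal/mol. On the size of the difference, the blind forecast of 2.0 kcal/mol for the gap by which the 4-fluorophenyl member would lie below the other, both barriers taken in electronic energy above the separated molecules at ωB97M-V/def2-TZVP//B3LYP-D3(BJ)/def2-SVP in the gas phase, came out 0.1 kcal/mol too large, which counts as a hit. With the propyl group replaced on C6, the barrier in electronic energy above the separated molecules at ωB97M-V/def2-TZVP//B3LYP-D3(BJ)/def2-SVP in the gas phase of the 4-fluorophenyl member lies 1.9 kcal/mol below that of the propyl member.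

The varied group stands next to C5. The bond to look at now is C5-C1. For what follows, bond orders are Wiberg bond orders in the IAO basis, at B3LYP-D3(BJ)/def2-SVP. C5-C1 at the transition state of the propyl member, 2.14 Å, is longer than that bond at the transition state of the 4-fluorophenyl member, 2.10 Å. At the other new bond, C9-C2 at the transition state of the propyl member, 2.47 Å, is shorter than that bond at the transition state of the 4-fluorophenyl member, 2.51 Å. Within each member the two new bonds differ: at the transition state of the propyl member, C9-C2 is less advanced than C5-C1, and C5-C1 is further along than C9-C2 at the transition state of the 4-fluorophenyl member. Across the pair, the two members are about the same in the share of its change in bond order that C9-C2 has made and the share of its change in bond order that C5-C1 has made, all at the transition state. On the position along the path, the transition state is early in both members. At the end of the step, the reaction energy in electronic energy between the separate, relaxed molecules of the two sides at ωB97M-V/def2-TZVP//B3LYP-D3(BJ)/def2-SVP in the gas phase for the propyl member, -52.3 kcal/mol, and that for the 4-fluorophenyl member, -52.0 kcal/mol, are about the same. For comparison, the barrier in electronic energy above the separated molecules at B3LYP-D3(BJ)/def2-SVP in the gas phase for the 4-fluorophenyl member, 3.7 kcal/mol, is lower than that for the propyl member, 6.1 kcal/mol.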